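How do I follow this step from the drawn structures to the ring that it makes?

Start with the reaction as drawn: `C/[C:2](C1OCCO1)=[S+:7]\[O-:4].C[C:5]#[C:6]Br>>C[C@:2]1(C2OCCO2)[S:7][O:4][C:5](C)=[C:6]1Br`. Now look at what sits on the reacting atoms. In the left-hand molecule, C2 carries a methyl group and an acetal carbon, and a double bond joins it to S7. S7 bears the formal positive charge, and O4, attached to S7, bears the formal negative charge. The acetal carbon belongs to a ring of five atoms, two of them oxygen, and the bonds of that ring stay as drawn. In the other molecule, a triple bond joins C5 and C6; C5 carries a methyl group and C6 carries a bromine atom.

Next, compare the two sides of the arrow. C2-C6 is a new bond, and O4-C5 is a new bond. C2-S7 drops to a single bond, and C6-C5 ends as a double bond. The drawing pairs the ends in one way: the bromine-bearing C6 joins C2, and the methyl-bearing C5 joins O4. Walk round from C2 through C6, C5, O4 and S7 and you arrive back at C2, so a ring closes. On the right of the arrow, the formal charges are gone, and C2 holds four different groups: the methyl group, the acetal ring, S7 and C6.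

The step drawn here, read from left to right, is a 1,3-dipolar cycloaddition of a sulfine (a thiocarbonyl oxide) to an alkyne.

The energies and the course of the path are what the drawing leaves open, so we need two conventions. Unless something else is named, an energy here is an electronic energy at B3LYP-D3(BJ)/def2-SVP in the gas phase, and a barrier is counted from the complex of the two partners. Bond orders are Wiberg bond orders in the IAO basis.

Keep your eye on the pairs C2 and C6, and O4 and C5. 24% into the stretch of the path in which the bonds change, the electronic energy at B3LYP-D3(BJ)/def2-SVP in the gas phase stands at 19.9 kcal/mol above the complex of the two partners; C2-C6 is 2.44 Å long (bond order 0.17), O4-C5 is 2.31 Å long (0.16).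

Where does the transition state lie? The transition state comes at 36% of the stretch of the path in which the bonds change, and judged by how far the bond changes have come, the transition state is early.

How high is that saddle point? The calculation gives it a barrier of 21.8 kcal/mol in electronic energy above the complex of the two partners at B3LYP-D3(BJ)/def2-SVP in the gas phase. The same saddle point carries a barrier of 29.2 kcal/mol in electronic energy above the complex of the two partners at ωB97M-V/def2-TZVP//B3LYP-D3(BJ)/def2-SVP in the gas phase.

How many stages does the path have? The path runs in one stage.

Now return to C2-C6 and O4-C5. 49% into the stretch of the path in which the bonds change, the electronic energy at B3LYP-D3(BJ)/def2-SVP in the gas phase stands at 19.1 kcal/mol above the complex of the two partners; C2-C6 is 2.12 Å long (bond order 0.50), O4-C5 is 2.04 Å long (0.43).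

The point at 49% of that stretch is not the path's end: its energy stands 79.2 kcal/mol above the minimum at the product end of the path. The step as a whole has a -60.1 kcal/mol reaction energy in electronic energy between the minima at the two ends of the path at B3LYP-D3(BJ)/def2-SVP in the gas phase. Oxidised sulfur needs a larger basis than def2-SVP. With the geometries unchanged, a better level, ωB97M-V/def2-TZVP, gives this step a reaction energy of -52.7 kcal/mol.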